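`C/[CH:3]=[CH:6]/Cl.N#Cc1ccc([C:7](=[O:8])[O:1][OH:4])cc1`

What does exchanging the methyl group on C6 of the alkene for a chlorine atom do to the barrier of oxygen transfer from the peracid, and what differs at the transition state?

The chloro member starts from `C/[CH:3]=[CH:6]/Cl`, with a methyl group on C3 and a chlorine atom on C6. The methyl member starts from `C/[CH:3]=[CH:6]/C`, with a methyl group on each of C3 and C6. The oxidant in both is `N#Cc1ccc([C:7](=[O:8])[O:1][OH:4])cc1`: C7 carries the carbonyl oxygen O8 and also O1, O1 is bonded to O4, and O4 carries H4. Its cyano group sits on the ring, further off, and stays the same in both members.

The chloro reaction as drawn is `C/[CH:3]=[CH:6]/Cl.N#Cc1ccc([C:7](=[O:8])[O:1][OH:4])cc1>>C[C@@H:3]1[C@@H:6](Cl)[O:4]1.N#Cc1ccc([C:7]([OH:8])=[O:1])cc1`. C3-O4, C6-O4 and H4-O8 form, while O4-H4 and O4-O1 break. In the same step C3-C6 drops to a single bond, C7-O8 drops to a single bond and O1-C7 rises to a double bond. The varied group therefore stands directly on a reacting atom, C6, which receives the transferred oxygen.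

The forecaster reasoned that O4 would act as an electrophile and that the barrier would depend on how rich in electrons the double bond was. It reasoned that two alkyl groups would push electron density into the double bond of the methyl member. The forecaster expected chlorine on C6 to pull density away and to leave a poorer nucleophile. It argued that donation from the chlorine lone pairs would not make up for this. On this reasoning the methyl member should have the lower barrier, and the forecaster guessed a figure for the gap.

What follows is electronic energy at ωB97M-V/def2-TZVP on geometries from B3LYP-D3(BJ)/def2-SVP in the gas phase, with each barrier counted from the separated molecules, wherever nothing else is named. The blind forecast that the methyl member would have the lower barrier holds: the barrier in electronic energy above the separated molecules at ωB97M-V/def2-TZVP//B3LYP-D3(BJ)/def2-SVP in the gas phase for the chloro member, 23.2 kcal/mol, is higher than that for the methyl member, 18.2 kcal/mol. Turning to the size of the gap, the blind forecast of 4.0 kcal/mol for the gap by which the methyl member would lie below the other, both barriers taken in electronic energy above the separated molecules at ωB97M-V/def2-TZVP//B3LYP-D3(BJ)/def2-SVP in the gas phase, came out 1.0 kcal/mol too small, which counts as a hit. Between the two members, the barrier in electronic energy above the separated molecules at ωB97M-V/def2-TZVP//B3LYP-D3(BJ)/def2-SVP in the gas phase of the chloro member lies 5.0 kcal/mol above that of the methyl member. For comparison, the barrier in electronic energy above the separated molecules at B3LYP-D3(BJ)/def2-SVP in the gas phase for the chloro member, 12.0 kcal/mol, is higher than that for the methyl member, 7.8 kcal/mol.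

Now each transition state, one bond at a time. The change sits on C6. The next bond to ask about is C6-O4: C6-O4 at the transition state of the methyl member, 2.11 Å, is shorter than that bond at the transition state of the chloro member, 2.21 Å. At the other alkene carbon stands C3-O4, which carries the methyl group in both members: C3-O4 at the transition state of the methyl member, 2.15 Å, is longer than that bond at the transition state of the chloro member, 1.98 Å. Within one structure, the two carbon-oxygen distances can be set side by side. C3-O4 at the transition state of the methyl member, 2.15 Å, is longer than C6-O4, 2.11 Å. C3-O4 at the transition state of the chloro member, 1.98 Å, is shorter than C6-O4, 2.21 Å.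

The bond orders come next, and the bond orders are of Wiberg's kind, in the IAO basis, at B3LYP-D3(BJ)/def2-SVP. The share of its change in bond order that C3-O4 has made at the transition state of the methyl member, 28%, is smaller than that at the transition state of the chloro member, 38%. For the remaining bonds, the two members are about the same in the H4-O8 distance, the O4-H4 distance, the O4-O1 distance, the share of its change in bond order that C6-O4 has made, the share of its change in bond order that H4-O8 has made, the share of its change in bond order that O4-H4 has made and the share of its change in bond order that O4-O1 has made, all at the transition state.

Each member also has its own ordering of the bonds. C6-O4 and C3-O4 are about equally far along at the transition state of the methyl member, and O4-O1 is further along than O4-H4 at the transition state of the methyl member. C3-O4 is further along than H4-O8 at the transition state of the chloro member, and O4-O1 is further along than O4-H4 at the transition state of the chloro member. As for the place of the saddle point on the path, the transition state is early in both members. Where the step ends, the reaction energy in electronic energy between the separate, relaxed molecules of the two sides at ωB97M-V/def2-TZVP//B3LYP-D3(BJ)/def2-SVP in the gas phase for the methyl member, -53.6 kcal/mol, and that for the chloro member, -53.1 kcal/mol, are about the same.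

Does the C3-O4 distance at the transition state go along with the barrier in this pair?

In this pair the lower barrier in electronic energy above the separated molecules at ωB97M-V/def2-TZVP//B3LYP-D3(BJ)/def2-SVP in the gas phase goes with the longer C3-O4 distance at the transition state.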